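In `CC(C)C[C@@H:2]([CH:4]=[CH2:5])[N+:9](C)(C)[O-:1]>>CC(C)C/[CH:2]=[CH:4]\[CH2:5][O:1][N:9](C)C`, C5-O1 has to be made and C2-N9 has to be broken. The step drawn here, read from left to right, is a [2,3]-Meisenheimer rearrangement of an allylic amine oxide.

The reactant, `[CH2:5]=[CH:4][C@H:2](CC(C)C)[N+:9](C)(C)[O-:1]`, is an uncharged molecule overall, with a formal positive charge on N9 and a formal negative charge on O1. N9 carries two methyl groups besides O1 and C2. C2 is a stereocentre: it bears the isobutyl group and one hydrogen, and it is joined to C4, which is doubly bonded to C5, the terminal methylene carbon of the vinyl group. The product, `CC(C)C/[CH:2]=[CH:4]\[CH2:5][O:1][N:9](C)C`, has no formal charges and no stereocentre. Reactant and product are isomers, with one molecule on each side of the arrow. O1 stands on the product side between C5 and N9, and N9 is a neutral nitrogen with three single bonds. C4-C2 rises to a double bond and C5-C4 drops to a single bond. C2 is an alkene carbon on the product side, and C5 a saturated methylene carbon attached to oxygen. The new alkene is drawn cis, with the isobutyl group on C2 and the methylene carbon C5 on the same side of it.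

In this class one molecule becomes another; the two reaction energies told here are taken between the reactant and the product, each at its lowest located minimum, as the product side's energy less the reactant side's; a single level serves throughout, B3LYP-D3(BJ)/def2-SVP in the gas phase, for geometries and harmonic frequencies too; free energies are for ideal gases at 298.15 K, each species at 1 atm; the entropy term of a correction is minus that temperature times the change of entropy, so a loss of entropy gives it a plus sign. This step has an electronic reaction energy of -16.3 kcal/mol; in free energy it stands at -17.2 kcal/mol: a correction of -0.9 kcal/mol. By itself the entropy term is -1.1 kcal/mol: no molecule is gained or lost, so almost none of the free motion becomes vibration, or vibration free motion; the rest of the correction, +0.2 kcal/mol, is zero-point energy and thermal enthalpy. Across all classes, over 17,607 computed steps in which one molecule becomes another (none larger than 26 non-hydrogen atoms), the middle one of the corrections is +0.1 kcal/mol; four in five stay between -1.6 kcal/mol and +3.1 kcal/mol; for any such step of a class not counted here the rule by the count of molecules lets the electronic reaction energy stand as the estimate; margin 3.0 kcal/mol. In this class by itself 91 steps are counted: a median correction of -1.8 kcal/mol, with four in five from -2.5 kcal/mol to -1.0 kcal/mol; the step told here stands over that range. On a further step of the class the estimate of the reaction energy in free energy is its electronic reaction energy less 1.8 kcal/mol, with a margin of 0.8 kcal/mol (how far that range reaches from its median: at least four in five of the counted steps stay within that margin); it is the correction's spread that the margin measures: how accurate the reaction energy is at this level is another matter. Here the rule by the count of molecules leaves -16.3 kcal/mol as it stands, and the calculation gives -17.2 kcal/mol: a gap of 0.9 kcal/mol, inside that rule's margin of 3.0 kcal/mol. The class's rule on this step: -16.3 kcal/mol less 1.8 kcal/mol gives -18.1 kcal/mol, which lies 0.9 kcal/mol from the computed -17.2 kcal/mol, outside the class's margin of 0.8 kcal/mol; the two estimates are equally close.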